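How much of the new ring already exists when this step reaches its transition state? Let us put the reaction on the board: `[CH:2]#[N+:4][S-:5].C[N:6]=[CH2:7]>>C[N:6]1[CH:2]=[N:4][S:5][CH2:7]1`.

As drawn, from left to right, this step is a 1,3-dipolar cycloaddition of a nitrile sulfide to an imine. Partner A is `[CH:2]#[N+:4][S-:5]`, which bears C2, N4 and S5, and partner B is `[CH2:7]=[N:6]C`, which bears N6 and C7.

We read the drawing atom by atom. C2 carries one hydrogen and is joined to N4, and N4 is joined to S5. N6 carries a methyl group, and C7 is a methylene end. Two bonds form, C2-N6 and S5-C7, and the chain of partner A closes onto the double bond of partner B. The product, `C[N:6]1[CH:2]=[N:4][S:5][CH2:7]1`, is a five-membered ring. C2-N4 is triple on the left of the arrow and double on the right, and N6-C7 drops to a single bond. Our questions are these: how long are the new contacts at the saddle point, how much bond do they carry, which partner gives electrons, and what does the climb cost?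

By bond order is meant the Wiberg bond order in the IAO basis, by charge the IAO charge, at B3LYP-D3(BJ)/def2-SVP. Now the saddle point itself, which has lengths of 2.07 Å for C2-N6 and 2.89 Å for S5-C7 at the transition state. How much bond stands across those gaps? In the calculation, the bond order of C2-N6 at the transition state, 0.31, is larger than that of S5-C7, 0.19. Looking along the path, on average the two forming bonds stand at 22% of their change in bond order at the transition state. And the two multiple bonds of the drawing? The optimised structure has a bond order of 2.27 for C2-N4 and a bond order of 1.77 for N6-C7. Where does that place the structure between the two ends? This is an early transition state, and the path has a single stage.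

Which partner gives electrons as the two approach? Partner B has given up 0.07 e of charge at the transition state, and partner A has taken up 0.07 e of charge at the transition state.

Now we need energies. Unless something else is named, an energy here is an electronic energy at ωB97M-V/def2-TZVP on geometries from B3LYP-D3(BJ)/def2-SVP in the gas phase, and a barrier is counted from the separated molecules. What does it cost to bend each partner into its saddle-point shape? Here the electronic distortion energy of partner A at B3LYP-D3(BJ)/def2-SVP in the gas phase, 11.9 kcal/mol, is larger than that of partner B, 0.7 kcal/mol. The other entry on the board is an electronic interaction energy of -12.4 kcal/mol between the two distorted partners at the transition state at B3LYP-D3(BJ)/def2-SVP in the gas phase. How high is the climb, then? We arrive at a 4.0 kcal/mol barrier in electronic energy above the separated molecules at ωB97M-V/def2-TZVP//B3LYP-D3(BJ)/def2-SVP in the gas phase. And where does the step end? The board closes with a reaction energy in electronic energy between the separate, relaxed molecules of the two sides at ωB97M-V/def2-TZVP//B3LYP-D3(BJ)/def2-SVP in the gas phase that comes to -51.5 kcal/mol.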